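Read the groups off the drawing: one partner is ketene, with a bare methylene end next to a carbonyl carbon, and the other is a carboxylic acid whose carboxyl carbon carries a cyano group, and the reaction as drawn is `O=[C:8]=[CH2:2].N#[C:9][C:7](=O)O>>N#[C:9][C:8](=O)[CH2:2][C:7](=O)O`. Two carbon-carbon bonds form, a carbon-carbon bond breaks and a carbon-carbon double bond becomes a single bond: this step and the other members of its class, steps that start from two molecules, taken from a public data set and computed anew, share this pattern of bonds. The class takes in which changing bonds share an atom and leaves out all else in a structure; in size the members go up to 10 non-hydrogen atoms. Ketene is a short chain of three heavy atoms. C2 is the methylene end and bears two hydrogens. It is double-bonded to C8, and C8 is double-bonded in turn to the oxygen and bears no hydrogen. In the acid, C7 is the carboxyl carbon, with its carbonyl oxygen and its hydroxyl group. C9 is the cyano carbon, triple-bonded to nitrogen. A single bond, C7-C9, joins these two groups, and all the acid's heavy atoms hang on it. In this step C7-C9 breaks. C2-C7 forms at the methylene end of ketene, and C8-C9 forms at its carbonyl carbon. C2-C8 drops to a single bond. At the saddle point the reacting atoms C2, C7, C9 and C8 form a ring of four atoms, in that order around it. In the product, C8 is a ketone carbon that bears the cyano group, and C2 is a methylene link that bears the carboxylic acid group. The two barriers are taken from the separated molecules; one level serves throughout, B3LYP-D3(BJ)/def2-SVP, for geometries and harmonic frequencies too; free energies are for ideal gases at 1 atm each, 298.15 K; in this class two molecules meet at the saddle point. The Gibbs free energy of activation is the electronic barrier plus the changes in zero-point energy and thermal enthalpy, plus the entropy term, which is minus the temperature times the change in entropy. This step has an electronic barrier of 45.8 kcal/mol; in free energy it stands at 57.6 kcal/mol: a correction of +11.8 kcal/mol. By itself the entropy term is +11.5 kcal/mol: two molecules that moved freely are one unit at the saddle point, and that motion is now vibration. 186 steps of the class are counted: their median correction is +13.8 kcal/mol, and four of five run from +12.2 kcal/mol to +15.2 kcal/mol; this step's correction lies under that range. The rule to carry over: electronic barrier plus 13.8 kcal/mol gives the barrier in free energy, within 1.6 kcal/mol for at least four in five counted steps. Tried on this step: 45.8 kcal/mol and 13.8 kcal/mol add up to 59.6 kcal/mol; the calculation gives 57.6 kcal/mol: 2.0 kcal/mol off, outside the margin.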